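Two bonds carry this step, and I name them straight from the drawing `C[C:4]#[N+:8][N-:10][C:3](C(F)(F)F)=[C:9](C)[CH3:6]>>C/[CH:4]=[N:8]/[N:10]=[C:3](/C(F)(F)F)[C:9](C)=[CH2:6]`: H6-C4 forms, H6-C6 breaks. As drawn, from left to right, this step is a [1,6] shift of hydrogen from a methyl group, cis to the dipole on the far carbon of the vinyl group, to the nitrile carbon of an N-vinyl nitrile imine, giving an azine. This shift is one of two rival steps of this nitrile imine, and this calculation does not show it to beat the other, ring closure to a 4H-pyrazole.

I read the left side atom by atom. C4 carries a methyl group and is triple-bonded to N8. N8 is joined to N10. N8 holds the formal plus charge and N10 the formal minus charge. N10 is bonded to C3. C3 bears the trifluoromethyl group and a double bond to C9. C9 carries two methyl groups. One of them is C6, and H6 is one of its hydrogens.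

Now the right side. The former H6 sits on C4, which keeps its methyl group. N8-C4 is drawn triple on the left and double on the right. C3-N10 rises to a double bond. C9-C3 drops to a single bond. C6-C9 rises to a double bond, and C6 ends as a methylene end. The formal charges are gone. I count the chain: C6, C9, C3, N10, N8, C4. That makes six atoms, with H6 going from one end of the chain to the other.

I commit to that reading. H6 is the one atom that moves from one heavy atom to another. The trifluoromethyl group stays on C3. The second methyl group stays on C9. N8 and N10 stay joined and take up no hydrogen.

I need my yardsticks for the path. Here the level is B3LYP-D3(BJ)/def2-SVP in the gas phase, energies are told in electronic energy and a barrier is measured from the minimum at the reactant end of the path, save where something else is named. Bond orders are Wiberg bond orders in the IAO basis and charges are IAO charges.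

I look at H6-C4 and H6-C6. Once 2% of the stretch of the path in which the bonds change lies behind, the electronic energy at B3LYP-D3(BJ)/def2-SVP in the gas phase has come to 8.7 kcal/mol above the minimum at the reactant end of the path; H6-C4 measures 2.00 Å (bond order 0.05), H6-C6 measures 1.11 Å (0.89). The path has a single stage.

Where does the transition state lie? The transition state lies at 51% of the stretch of the path in which the bonds change.

How high does the path reach there? The calculation gives a barrier that comes to 18.9 kcal/mol above the minimum at the reactant end of the path, in electronic energy at B3LYP-D3(BJ)/def2-SVP in the gas phase, and beside it stands a barrier that comes to 21.9 kcal/mol above the minimum at the reactant end of the path, in electronic energy at ωB97M-V/def2-TZVP//B3LYP-D3(BJ)/def2-SVP in the gas phase.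

Is this transition state early, central or late? Early or late is judged here by the bond orders: on average the two forming and breaking bonds have come 45% of their way at the transition state (early under 40%, late over 60%), which makes it central; the place on the way, in per cent of the stretch, is a second measure.

I turn back to H6-C4 and H6-C6 on the far side of the saddle point. Once 73% of the stretch of the path in which the bonds change lies behind, the electronic energy at B3LYP-D3(BJ)/def2-SVP in the gas phase has come to 9.8 kcal/mol above the minimum at the reactant end of the path; H6-C4 measures 1.13 Å (bond order 0.79), H6-C6 measures 1.73 Å (0.13).

From the point at 73% of that stretch the energy has 31.7 kcal/mol yet to fall to the minimum at the product end of the path. The step as a whole carries a reaction energy that comes to -21.9 kcal/mol between the minima at the two ends of the path, in electronic energy at B3LYP-D3(BJ)/def2-SVP in the gas phase.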